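In both channels the bonds change within a ring of four atoms, and all four atoms are the same each time. The reactant, `C/[C:5](C[NH:9][CH:8]=O)=[CH:7]\O`, holds a formamide nitrogen N9 bonded to the formyl carbon C8, and, one methylene group away from N9, the alkene carbon C5, which carries a methyl group and is doubly bonded to C7, the carbon that bears the hydroxyl group. Formally, the amide bond N9-C8 adds over the alkene C5-C7. The fork lies in which alkene carbon takes which partner.

In channel 1, `C/[C:5](C[NH:9][CH:8]=O)=[CH:7]\O>>C[C:5]1([CH:8]=O)C[NH:9][CH:7]1O`, C5-C8 forms and N9-C7 forms, N9-C8 breaks, and C5-C7 drops to a single bond. The product `C[C:5]1([CH:8]=O)C[NH:9][CH:7]1O` is a four-membered ring holding N9, C7, C5 and the methylene carbon, with the formyl group on C5. In channel 2, `C/[C:5](C[NH:9][CH:8]=O)=[CH:7]\O>>C[C@:5]1([C@@H:7](O)[CH:8]=O)C[NH:9]1`, the pairing is turned round: C8-C7 forms, N9-C5 forms, N9-C8 breaks, and C5-C7 again drops to a single bond. The product `C[C@:5]1([C@@H:7](O)[CH:8]=O)C[NH:9]1` is a three-membered ring of N9, C5 and the methylene carbon, with the formyl group on C7.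

Three questions are open. How long are the changing bonds at each saddle point? Which of them has changed furthest there? How high does each saddle point stand above the common reactant?

For the geometry, the calculation gives lengths of 1.71 Å for C5-C8 and 2.06 Å for N9-C7 and 1.67 Å for N9-C8 at the transition state of channel 1. For the other pairing it gives lengths of 1.76 Å for C8-C7 and 1.84 Å for N9-C5 and 1.59 Å for N9-C8 at the transition state of channel 2. The bond common to both channels can be set side by side: N9-C8 at the transition state of channel 2, 1.59 Å, is shorter than that bond at the transition state of channel 1, 1.67 Å.

How far each bond has changed needs a definition: bond orders are Wiberg bond orders in the IAO basis and charges are IAO charges, at B3LYP-D3(BJ)/def2-SVP on the data set's geometries. Of the two new bonds in the azetidine-forming case, at the transition state of channel 1, N9-C7 is less advanced than C5-C8, and C5-C8 is further along than N9-C8 at the transition state of channel 1. For the two bonds to nitrogen the calculation finds that at the transition state of channel 1, N9-C7 and N9-C8 are about equally far along. In the aziridine-forming case, at the transition state of channel 2, N9-C5 is less advanced than C8-C7, and at the transition state of channel 2, C8-C7 is further along than N9-C8. On where the saddle points lie between the two sides, the calculation finds that the transition state is central in both channels.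

The energies need their convention: unless something else is named, an energy here is an electronic energy at B3LYP-D3/TZVP in the gas phase, and a barrier is counted from the reactant as the data set optimised it on its own. The energies are the RGD1 data set's own, at B3LYP-D3/TZVP; the set assigned each saddle point to its reaction with a trained classifier and reports no path followed from any of them at a DFT level; bond orders and charges are ours, at B3LYP-D3(BJ)/def2-SVP on the data set's geometries. This limits what is shown: each saddle point is a single picture, tied to its two sides in the manner just described.

From the common reactant, the calculation finds that going from channel 1 to channel 2 lowers the barrier in electronic energy at B3LYP-D3/TZVP in the gas phase (above the reactant as the data set optimised it on its own) by 7.8 kcal/mol, from 82.3 kcal/mol to 74.5 kcal/mol. As a verdict on these two computed barriers, channel 2 is favoured over channel 1, of the channels that the data set holds from this reactant. For the product sides, the calculation finds that the reaction energy in electronic energy at B3LYP-D3/TZVP in the gas phase (between the molecules of the two sides, each as the data set optimised it on its own) on channel 1, 24.3 kcal/mol, is lower than that on channel 2, 28.7 kcal/mol.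

What sets the two saddle points apart in charge? At the migrating formyl carbon, the calculation finds that the charge on C8 at the transition state of channel 1, 0.25 e, and that at the transition state of channel 2, 0.25 e, are about the same. The alkene carbons are described in channel 1 by C7 with a charge of 0.22 e at the transition state of channel 1 and C5 with a charge of -0.06 e. In channel 2 the calculation gives C5 with a charge of 0.17 e at the transition state of channel 2 and C7 with a charge of 0.00 e. At the nitrogen, the calculation finds that the charge on N9 at the transition state of channel 2, -0.33 e, is more positive than that at the transition state of channel 1, -0.38 e. Does the charge on N9 go along with the barrier in this pair?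

In this pair the lower barrier in electronic energy at B3LYP-D3/TZVP in the gas phase goes with the less negative charge on N9 at the transition state.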